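`[H]/N=[CH:3]\[O:6][CH2:2]O`

Which bonds change when this one molecule gives two, and how high is the barrier of that step?

The ring of atoms in which the bonds change has four members at the saddle point, C2, H2, C3 and O6, and the reaction that holds them is this one: `[H]/N=[CH:3]\[O:6][CH2:2]O>>O[CH:2]=[O:6].N=[CH2:3]`. Sorted by what happens to the bonds, this step stands with steps that start from one molecule, from two public data sets, recomputed at one level, in which likewise a carbon-hydrogen bond forms, a carbon-hydrogen bond breaks, a carbon-oxygen bond breaks and a carbon-oxygen single bond becomes a double bond. The sorting looks at the changing bonds and at which of them share an atom, at nothing beyond in the molecule; the members hold up to 9 non-hydrogen atoms.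

Now read the reactant, `[H]/N=[CH:3]\[O:6][CH2:2]O`, from one end to the other. A nitrogen bearing one hydrogen is joined by a double bond to C3. C3 also bears a hydrogen of its own and a single bond to O6. O6 has two neighbours, C3 and C2, and the two carbons have this oxygen as their only link. C2 is a methylene carbon: it bears H2, a second hydrogen and a hydroxyl group.

Four bonds change. C2-H2 breaks and C3-H2 forms, which places H2 on the other carbon. C3-O6 breaks, and the only link between the two carbons is gone. C2-O6 rises to a double bond. What is new stands at the two carbons: C3, now with the former H2 and its own hydrogen, is the methylene end of `C=N`, and C2, with a double bond to O6 beside its hydroxyl group and its remaining hydrogen, is the carbon of `O=CO`.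

One level throughout, B3LYP-D3(BJ)/def2-SVP, geometries and harmonic frequencies included; 298.15 K, an ideal gas at 1 atm; in this class one molecule passes through the saddle point; each barrier is taken from the minimum at the reactant end of the path. A free energy of activation holds more than the electronic barrier: the changes in zero-point energy and thermal enthalpy, and the entropy change times minus the temperature. This step has an electronic barrier of 68.3 kcal/mol; in free energy it stands at 64.2 kcal/mol: a correction of -4.1 kcal/mol. -4.1 kcal/mol is the median correction over 63 of the class's steps, and -5.7 kcal/mol to -2.8 kcal/mol holds four in five of them; the step told here lies inside that range. For a further step of the class: its electronic barrier less 4.1 kcal/mol, margin 1.6 kcal/mol: enough in at least four of five counted steps. For this step the median correction gives 64.2 kcal/mol, the computed barrier 64.2 kcal/mol: a gap of 0.0 kcal/mol, inside the margin.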